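Notes on this one. Two bonds have to go in `C[c:8]1[n:3][n:1](Cc2ccccc2)[c:7](=O)[o:4]1>>C[C:8]#[N+:3][N-:1]Cc1ccccc1.O=[C:7]=[O:4]`: C8-O4 and N1-C7. Both sit in the ring, and no pair of atoms that starts out unconnected ends up bonded.

Reading the drawing: the reactant `C[c:8]1[n:3][n:1](Cc2ccccc2)[c:7](=O)[o:4]1` is a five-membered ring carrying a methyl group and a benzyl group. C8 holds the methyl group, N1 holds the benzyl group, and C7 holds the oxygen outside the ring. Breaking C8-O4 and N1-C7 frees C7 and O4, and these two leave with that outer oxygen as `O=[C:7]=[O:4]`. C7-O4 rises to a double bond. The rest of the ring stays behind as the chain `C[C:8]#[N+:3][N-:1]Cc1ccccc1`, where C8-N3 is drawn as a triple bond, N3 carries the positive charge and N1 the negative one.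

As drawn, from left to right, this step is a loss of carbon dioxide from a 1,3,4-oxadiazol-2(3H)-one to a nitrile imine.

Open questions for this step. How high is the saddle point? From which point is that height counted? How far does the number move on the same geometries when the level of theory changes? And how far does it move once a continuum solvent surrounds the molecule?

Convention for everything below: what follows is electronic energy at ωB97M-V/def2-TZVP on geometries from B3LYP-D3(BJ)/def2-SVP in the gas phase wherever nothing else is named, with each barrier counted from the reactant at its lowest located minimum.

The calculation gives a barrier in electronic energy above the reactant at its lowest located minimum at ωB97M-V/def2-TZVP//B3LYP-D3(BJ)/def2-SVP in the gas phase that comes to 58.3 kcal/mol.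

Now the starting point. One molecule goes in, so the count begins from that one molecule. A second zero comes with a barrier in electronic energy above the minimum at the reactant end of the path at ωB97M-V/def2-TZVP//B3LYP-D3(BJ)/def2-SVP in the gas phase that comes to 58.3 kcal/mol.

Next, the level of theory, with the structures held. Keeping the structures of the saddle point and of the minima on both sides as B3LYP-D3(BJ)/def2-SVP gave them, the barrier in electronic energy above the reactant at its lowest located minimum in the gas phase is 53.3 kcal/mol at B3LYP-D3(BJ)/def2-SVP, 57.7 kcal/mol at PBE0-D3(BJ)/def2-TZVP, 57.7 kcal/mol at ωB97X-D/def2-TZVP and 58.3 kcal/mol at ωB97M-V/def2-TZVP. Two of the gaps get their own line here. Set against B3LYP-D3(BJ)/def2-SVP, PBE0-D3(BJ)/def2-TZVP//B3LYP-D3(BJ)/def2-SVP raises the barrier, counted from the reactant at its lowest located minimum, by 4.4 kcal/mol, both in electronic energy in the gas phase. Next, set against B3LYP-D3(BJ)/def2-SVP, ωB97X-D/def2-TZVP//B3LYP-D3(BJ)/def2-SVP raises the barrier, counted from the reactant at its lowest located minimum, by 4.4 kcal/mol, both in electronic energy in the gas phase.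

Last, the continuum media: two solvents, two models each. Going from the gas phase to a conductor-like polarizable continuum model of acetonitrile at B3LYP-D3(BJ)/def2-SVP, in electronic energy, lowers the barrier, counted from the reactant at its lowest located minimum, by 5.6 kcal/mol. Next, going from the gas phase to the SMD (solvation model based on density) continuum model of acetonitrile at B3LYP-D3(BJ)/def2-SVP, in electronic energy, lowers the barrier, counted from the reactant at its lowest located minimum, by 5.0 kcal/mol. The other solvent comes next: going from the gas phase to a conductor-like polarizable continuum model of toluene at B3LYP-D3(BJ)/def2-SVP, in electronic energy, lowers the barrier, counted from the reactant at its lowest located minimum, by 2.9 kcal/mol. Then, going from the gas phase to the SMD (solvation model based on density) continuum model of toluene at B3LYP-D3(BJ)/def2-SVP, in electronic energy, lowers the barrier, counted from the reactant at its lowest located minimum, by 2.6 kcal/mol.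

Where does the step lead, from ring to chain plus `O=C=O`? The path closes with a reaction energy in electronic energy between the minima at the two ends of the path at B3LYP-D3(BJ)/def2-SVP in the gas phase that comes to 41.8 kcal/mol. The step carries a reaction energy in electronic energy between the minima at the two ends of the path at ωB97M-V/def2-TZVP//B3LYP-D3(BJ)/def2-SVP in the gas phase that comes to 48.1 kcal/mol.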